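`FC(F)(F)c1cccc(-[c:7]2[n:1][n:3][cH:10][n:11][n:8]2)c1.C[C:2]#[CH:9]`

We write on the board the two bonds that have to be made, C7-C9 and C10-C2, in the step `FC(F)(F)c1cccc(-[c:7]2[n:1][n:3][cH:10][n:11][n:8]2)c1.C[C:2]#[CH:9]>>C[C:2]1=[CH:9][C@:7]2(c3cccc(C(F)(F)F)c3)[N:1]=[N:3][C@H:10]1[N:11]=[N:8]2`. As drawn, no pair of bonded atoms comes apart.

The step drawn here, read from left to right, is a Diels-Alder reaction of an azine with an alkyne.

Let us read the left side slowly. C7, N1, N3, C10, N11 and N8 make up a six-membered ring. C7 carries the aryl ring with its trifluoromethyl group, and C10 carries a hydrogen. In the alkyne, C2 carries the methyl group and C9 carries a hydrogen. So the ring carbon with the aryl group meets the hydrogen-bearing end of the alkyne, and the ring carbon with the hydrogen meets the methyl-bearing end.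

On the right side, C9 and C2 form a two-carbon bridge between C7 and C10, and C9-C2 is now drawn as a double bond. Around the old ring, C7-N1, C7-N8, N3-C10 and N11-C10 each drop to a single bond, while N1-N3 and N8-N11 each rise to a double bond.

What remains open? How high is the barrier to this step, and how far does that number differ from one level to another? The saddle point and the minima on both sides are optimised at B3LYP-D3(BJ)/def2-SVP, and each of the three other levels is a single point on those geometries.

The setting, unless another is named: electronic energy, B3LYP-D3(BJ)/def2-SVP, the gas phase, with a barrier measured from the separated molecules.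

We take the three single-point levels one after another, and we ask of each what it does to the barrier before we write down the barrier itself. Set against B3LYP-D3(BJ)/def2-SVP, M06-2X/6-311+G(d,p)//B3LYP-D3(BJ)/def2-SVP raises the barrier, counted from the separated molecules, by 1.2 kcal/mol; both barriers are in electronic energy in the gas phase. We move to the second single point, where set against B3LYP-D3(BJ)/def2-SVP, PBE0-D3(BJ)/def2-SVP//B3LYP-D3(BJ)/def2-SVP lowers the barrier, counted from the separated molecules, by 3.4 kcal/mol; both barriers are in electronic energy in the gas phase. That leaves the third, and here set against B3LYP-D3(BJ)/def2-SVP, ωB97X-D/6-311+G(d,p)//B3LYP-D3(BJ)/def2-SVP raises the barrier, counted from the separated molecules, by 3.7 kcal/mol; both barriers are in electronic energy in the gas phase.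

With the shifts on the board, we write the barriers themselves in the same order. The geometry's own level stands at the head of the column with a barrier of 14.3 kcal/mol in electronic energy above the separated molecules at B3LYP-D3(BJ)/def2-SVP in the gas phase. The next entry is a barrier of 15.5 kcal/mol in electronic energy above the separated molecules at M06-2X/6-311+G(d,p)//B3LYP-D3(BJ)/def2-SVP in the gas phase. Beneath it we write a barrier of 10.9 kcal/mol in electronic energy above the separated molecules at PBE0-D3(BJ)/def2-SVP//B3LYP-D3(BJ)/def2-SVP in the gas phase. The column closes with a barrier of 18.0 kcal/mol in electronic energy above the separated molecules at ωB97X-D/6-311+G(d,p)//B3LYP-D3(BJ)/def2-SVP in the gas phase.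

One question is left: how do the molecules on the two sides of the step stand against each other? On the board we put a reaction energy of -35.1 kcal/mol in electronic energy between the separate, relaxed molecules of the two sides at B3LYP-D3(BJ)/def2-SVP in the gas phase. Beside it goes a reaction energy of -35.7 kcal/mol in electronic energy between the separate, relaxed molecules of the two sides at M06-2X/6-311+G(d,p)//B3LYP-D3(BJ)/def2-SVP in the gas phase. Then comes a reaction energy of -44.3 kcal/mol in electronic energy between the separate, relaxed molecules of the two sides at PBE0-D3(BJ)/def2-SVP//B3LYP-D3(BJ)/def2-SVP in the gas phase. We end the row with a reaction energy of -36.7 kcal/mol in electronic energy between the separate, relaxed molecules of the two sides at ωB97X-D/6-311+G(d,p)//B3LYP-D3(BJ)/def2-SVP in the gas phase.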